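`CS/[CH:8]=[CH:5]/[CH:9]=[CH2:6].CCOC[CH:4]=[O:1]`

C8, one end of the diene, carries the methylthio group, and C6, the other end, is a bare methylene. C5 and C9 lie between them and carry only hydrogen. On the other partner, the aldehyde carbon C4 carries the ethoxymethyl group and is double-bonded to O1. Written out, the step is `CS/[CH:8]=[CH:5]/[CH:9]=[CH2:6].CCOC[CH:4]=[O:1]>>CCOC[C@H:4]1[CH2:6][CH:9]=[CH:5][C@H:8](SC)[O:1]1`. As drawn, from left to right, this step is a hetero-Diels-Alder reaction of a diene with a heterodienophile.

Reading the drawing: C6-C4 forms and C8-O1 forms, and these two new bonds close a six-membered ring in the product. C4-O1 drops to a single bond, as do C6-C9 and C5-C8, while C9-C5 rises to a double bond. The transition state is exo, and at the saddle point the reacting atoms form a ring of six atoms. The saddle point and the minima on both sides were optimised at B3LYP-D3(BJ)/def2-SVP. Every other level here is a single point on those geometries.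

Open questions for my notes: how high is the barrier at the level of the geometry, what does each other level give, and how far do those numbers differ from it?

For what follows, energies are given in electronic energy at B3LYP-D3(BJ)/def2-SVP in the gas phase and a barrier is counted from the separated molecules, unless something else is named. The step has a 12.7 kcal/mol barrier at B3LYP-D3(BJ)/def2-SVP in the gas phase, in electronic energy, above the separated molecules.

Keeping the geometries, the first single point gives a 17.4 kcal/mol barrier at B3LYP-D3(BJ)/def2-TZVP//B3LYP-D3(BJ)/def2-SVP in the gas phase, in electronic energy, above the separated molecules. The next one yields a 10.8 kcal/mol barrier at PBE0-D3(BJ)/def2-SVP//B3LYP-D3(BJ)/def2-SVP in the gas phase, in electronic energy, above the separated molecules. A third single point brings a 16.1 kcal/mol barrier at ωB97X-D/def2-SVP//B3LYP-D3(BJ)/def2-SVP in the gas phase, in electronic energy, above the separated molecules. Of the remaining two, one has a 15.2 kcal/mol barrier at M06-2X/6-31G(d)//B3LYP-D3(BJ)/def2-SVP in the gas phase, in electronic energy, above the separated molecules. The other has a 17.4 kcal/mol barrier at M06-2X/6-311+G(d,p)//B3LYP-D3(BJ)/def2-SVP in the gas phase, in electronic energy, above the separated molecules.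

Now the reaction energies, in the same order of levels. The calculation starts from a -30.9 kcal/mol reaction energy at B3LYP-D3(BJ)/def2-SVP in the gas phase, in electronic energy, between the separate, relaxed molecules of the two sides. The first single point has a -23.2 kcal/mol reaction energy at B3LYP-D3(BJ)/def2-TZVP//B3LYP-D3(BJ)/def2-SVP in the gas phase, in electronic energy, between the separate, relaxed molecules of the two sides. Then comes a -39.2 kcal/mol reaction energy at PBE0-D3(BJ)/def2-SVP//B3LYP-D3(BJ)/def2-SVP in the gas phase, in electronic energy, between the separate, relaxed molecules of the two sides. The third entry is a -36.4 kcal/mol reaction energy at ωB97X-D/def2-SVP//B3LYP-D3(BJ)/def2-SVP in the gas phase, in electronic energy, between the separate, relaxed molecules of the two sides. The last two are a -38.1 kcal/mol reaction energy at M06-2X/6-31G(d)//B3LYP-D3(BJ)/def2-SVP in the gas phase, in electronic energy, between the separate, relaxed molecules of the two sides and a -33.5 kcal/mol reaction energy at M06-2X/6-311+G(d,p)//B3LYP-D3(BJ)/def2-SVP in the gas phase, in electronic energy, between the separate, relaxed molecules of the two sides.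

Last, the shifts of the barrier against the level of the geometry, walking through the levels once more. To begin with, in electronic energy in the gas phase, the change from B3LYP-D3(BJ)/def2-SVP to B3LYP-D3(BJ)/def2-TZVP//B3LYP-D3(BJ)/def2-SVP raises the barrier, counted from the separated molecules, by 4.7 kcal/mol. Then, in electronic energy in the gas phase, the change from B3LYP-D3(BJ)/def2-SVP to PBE0-D3(BJ)/def2-SVP//B3LYP-D3(BJ)/def2-SVP lowers the barrier, counted from the separated molecules, by 1.9 kcal/mol. Third in line, in electronic energy in the gas phase, the change from B3LYP-D3(BJ)/def2-SVP to ωB97X-D/def2-SVP//B3LYP-D3(BJ)/def2-SVP raises the barrier, counted from the separated molecules, by 3.4 kcal/mol. Fourth, in electronic energy in the gas phase, the change from B3LYP-D3(BJ)/def2-SVP to M06-2X/6-31G(d)//B3LYP-D3(BJ)/def2-SVP raises the barrier, counted from the separated molecules, by 2.5 kcal/mol. And for the final entry, in electronic energy in the gas phase, the change from B3LYP-D3(BJ)/def2-SVP to M06-2X/6-311+G(d,p)//B3LYP-D3(BJ)/def2-SVP raises the barrier, counted from the separated molecules, by 4.7 kcal/mol.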